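The forecaster pictured one cyclic shift on seeing the two structures. I start from the same drawings and go slowly.

The reactant is `[H]/[N:1]=[C:4]1\CC(N)[C:9](O)([OH:2])[CH:3]1N`. It is a ring of five carbons. C9 carries two hydroxyl groups, and one of them is O2 with H2. C4 carries the imine nitrogen N1. C3 lies between C9 and C4 and bears an amino group. The product is `NC(C/[C:4]([NH2:1])=[CH:3]\N)[C:9](O)=[O:2]`, an open chain with a carboxylic acid group at C9.

I list what must happen. O2-H2 breaks. N1-H2 forms. C9-C3 breaks, and that opens the carbon ring. C9-O2 rises to a double bond. C4-C3 rises to a double bond. C4-N1 drops to a single bond. The atoms H2, O2, C9, C3, C4 and N1 close a loop. At the transition state the reacting atoms form a ring of six atoms.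

Now the forecast, before any number. The forecaster reasoned that the second hydroxyl group on C9 should help the leaving fragment, because an acid carbonyl would form. It thought that the amino group on C3 would steady the negative character building at C3. It reasoned that the imine nitrogen should accept the proton readily. It also expected that opening the small ring would ease the climb. Against all this, the forecaster argued that cleaving a carbon-carbon single bond in a cyclic shift should still be costly, and it guessed its barrier from that balance. For the geometry, it expected the ring bond to be clearly stretched at the saddle point. The proton was thought to lie roughly midway between oxygen and nitrogen, and the forecaster pictured the new bond to nitrogen as somewhat stretched beyond its normal length. The forecaster reasoned that cleavage and proton transfer would advance jointly. From that and from the moderate release of energy it assumed, it expected a central transition state.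

I turn to the calculation, geometry first. I begin with the proton. It starts with O2-H2 at 0.97 Å at the reactant end of the path. The optimised saddle point shows O2-H2 at 1.33 Å at the transition state and N1-H2 at 1.22 Å. On the bond to nitrogen, the forecast of 1.30 Å for N1-H2 is 0.08 Å longer than the calculated value and counts as a hit.

Next the ring bond. The starting minimum has C9-C3 at 1.54 Å at the reactant end of the path. At the top of the path I find C9-C3 at 1.85 Å at the transition state. The forecast of 2.10 Å for C9-C3 is 0.25 Å longer than the calculated value.

How far have the bonds come? I need a convention: by bond order is meant the Wiberg bond order in the IAO basis, by charge the IAO charge, at B3LYP-D3(BJ)/def2-SVP. For the proton's two bonds, O2-H2 has covered 58% of the way to its product bond order at the transition state, and N1-H2 has covered 57% of the way to its product bond order. For the carbon skeleton, C9-C3 has covered 41% of the way to its product bond order. Over the set, the three forming and breaking bonds have made 52% of their change in bond order on average. The calculation also yields a synchronicity of 0.89 at the transition state. As to where the saddle point lies, the blind forecast that the transition state would be central holds: this is a central transition state.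

Then the energy. A second convention: energies are given in electronic energy at M06-2X/def2-TZVP//B3LYP-D3(BJ)/def2-SVP in the gas phase, unless something else is named, and a barrier is counted from the minimum at the reactant end of the path. The two ends of the path are linked by a reaction energy in electronic energy between the minima at the two ends of the path at M06-2X/def2-TZVP//B3LYP-D3(BJ)/def2-SVP in the gas phase that comes to -3.3 kcal/mol. The climb comes out as a 42.7 kcal/mol barrier in electronic energy above the minimum at the reactant end of the path at M06-2X/def2-TZVP//B3LYP-D3(BJ)/def2-SVP in the gas phase. Set against this, the blind forecast of 33.0 kcal/mol for the barrier in electronic energy above the minimum at the reactant end of the path at M06-2X/def2-TZVP//B3LYP-D3(BJ)/def2-SVP in the gas phase lies 9.7 kcal/mol under the calculated value.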